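I start with the ring of atoms in which the bonds change, and I read it off the drawn step: `C[CH:5]=[N+:9]=[N-:8].CCO[CH:7]=[C:4](C)C>>CCO[C@@H:7]1[C@@H:5](C)[N:9]=[N:8][C:4]1(C)C`. At the saddle point the reacting atoms form a ring of five atoms: C5, N9, N8, C4 and C7. I check the ends. C5 carries a methyl group and a hydrogen, and N9 joins it to the terminal N8. C7 carries the ethoxy group and a hydrogen. C4 carries two methyl groups. Two bonds form: C5-C7 and N8-C4. C5-N9 drops to a single bond. C7-C4 drops to a single bond. The step drawn here, read from left to right, is a 1,3-dipolar cycloaddition of a diazo compound to an alkene.

The saddle point and the minima on both sides were optimised at B3LYP-D3(BJ)/def2-SVP. Every other level here is a single point on those geometries. How high is the barrier at each level? How far does each value stand from the one at the geometry's own level? I need a convention before any energy. Unless the sentence names something else, read every energy as electronic energy at B3LYP-D3(BJ)/def2-SVP in the gas phase and every barrier as measured from the separated molecules.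

I begin at the geometry's own level, which has a 15.3 kcal/mol barrier above the separated molecules, in electronic energy at B3LYP-D3(BJ)/def2-SVP in the gas phase. Now I take the single points, one functional at a time and one basis set after the other. The first single point gives a 16.4 kcal/mol barrier above the separated molecules, in electronic energy at M06-2X/6-31G(d)//B3LYP-D3(BJ)/def2-SVP in the gas phase. The same functional on its second basis set comes to a 17.3 kcal/mol barrier above the separated molecules, in electronic energy at M06-2X/6-311+G(d,p)//B3LYP-D3(BJ)/def2-SVP in the gas phase. I move to the third single point, which yields an 18.3 kcal/mol barrier above the separated molecules, in electronic energy at ωB97X-D/def2-SVP//B3LYP-D3(BJ)/def2-SVP in the gas phase. The fourth arrives at an 18.6 kcal/mol barrier above the separated molecules, in electronic energy at ωB97M-V/def2-TZVP//B3LYP-D3(BJ)/def2-SVP in the gas phase.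

Now the reaction energies, in the same sequence. The geometry's own level has a -32.7 kcal/mol reaction energy between the separate, relaxed molecules of the two sides, in electronic energy at B3LYP-D3(BJ)/def2-SVP in the gas phase. The first single point returns a -42.7 kcal/mol reaction energy between the separate, relaxed molecules of the two sides, in electronic energy at M06-2X/6-31G(d)//B3LYP-D3(BJ)/def2-SVP in the gas phase. The second comes to a -40.0 kcal/mol reaction energy between the separate, relaxed molecules of the two sides, in electronic energy at M06-2X/6-311+G(d,p)//B3LYP-D3(BJ)/def2-SVP in the gas phase. The third yields a -40.2 kcal/mol reaction energy between the separate, relaxed molecules of the two sides, in electronic energy at ωB97X-D/def2-SVP//B3LYP-D3(BJ)/def2-SVP in the gas phase. The fourth stands at a -40.6 kcal/mol reaction energy between the separate, relaxed molecules of the two sides, in electronic energy at ωB97M-V/def2-TZVP//B3LYP-D3(BJ)/def2-SVP in the gas phase.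

That leaves the second question, and I keep the barriers in the same sequence. For the first single point, with B3LYP-D3(BJ)/def2-SVP as the reference, M06-2X/6-31G(d)//B3LYP-D3(BJ)/def2-SVP gives a barrier, counted from the separated molecules, that is 1.1 kcal/mol higher, in electronic energy in the gas phase. For the second, with B3LYP-D3(BJ)/def2-SVP as the reference, M06-2X/6-311+G(d,p)//B3LYP-D3(BJ)/def2-SVP gives a barrier, counted from the separated molecules, that is 2.0 kcal/mol higher, in electronic energy in the gas phase. For the third, with B3LYP-D3(BJ)/def2-SVP as the reference, ωB97X-D/def2-SVP//B3LYP-D3(BJ)/def2-SVP gives a barrier, counted from the separated molecules, that is 3.0 kcal/mol higher, in electronic energy in the gas phase. For the fourth, with B3LYP-D3(BJ)/def2-SVP as the reference, ωB97M-V/def2-TZVP//B3LYP-D3(BJ)/def2-SVP gives a barrier, counted from the separated molecules, that is 3.3 kcal/mol higher, in electronic energy in the gas phase.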